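`C/[N:2]=[C:5](\c1ccc(-c2ccc(Br)cc2)cc1)[N:9]=[N+:6]=[N-:7]`

What sits on the reacting atoms? N2 carries a methyl group and is drawn with a double bond to C5. C5 carries a phenyl ring with a bromophenyl ring at its para position, and it also carries the azide chain N9, N6, N7, in which N6 has a formal positive charge and N7 a formal negative one. The step as drawn is `C/[N:2]=[C:5](\c1ccc(-c2ccc(Br)cc2)cc1)[N:9]=[N+:6]=[N-:7]>>C[n:2]1[c:5](-c2ccc(-c3ccc(Br)cc3)cc2)[n:9][n:6][n:7]1`. Across the arrow, the new bond N2-N7 forms. The chain, C5 and N2 close into a ring of five atoms, `C[n:2]1[n:7][n:6][n:9][c:5]1-c1ccc(-c2ccc(Br)cc2)cc1`, with the methyl group still on N2 and the aryl group still on C5. The step drawn here, read from left to right, is an azide-tetrazole ring closure.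

What has to be known here? How high is the saddle point, how do the two sides compare in energy, and does either answer depend on the level chosen? The saddle point and the minima on both sides were optimised at B3LYP-D3(BJ)/def2-SVP in the gas phase, and each further level is a single point on those structures. Barriers are counted from the reactant at its lowest located minimum; unless something else is named they are given in electronic energy, in the gas phase, at B3LYP-D3(BJ)/def2-SVP.

So how high is the saddle point? The calculation finds a barrier of 13.0 kcal/mol in electronic energy above the reactant at its lowest located minimum at B3LYP-D3(BJ)/def2-SVP in the gas phase. And the two ends of the step? They are separated by a -18.1 kcal/mol reaction energy in electronic energy between the separate, relaxed molecules of the two sides at B3LYP-D3(BJ)/def2-SVP in the gas phase.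

Can these numbers be trusted beyond one basis set? Take B3LYP-D3(BJ)/6-31G(d) next. On the same structures there stands a barrier of 11.6 kcal/mol in electronic energy above the reactant at its lowest located minimum at B3LYP-D3(BJ)/6-31G(d)//B3LYP-D3(BJ)/def2-SVP in the gas phase. The two sides come out with a -20.8 kcal/mol reaction energy in electronic energy between the separate, relaxed molecules of the two sides at B3LYP-D3(BJ)/6-31G(d)//B3LYP-D3(BJ)/def2-SVP in the gas phase. Going from B3LYP-D3(BJ)/def2-SVP to B3LYP-D3(BJ)/6-31G(d)//B3LYP-D3(BJ)/def2-SVP, in electronic energy in the gas phase, lowers the barrier, counted from the reactant at its lowest located minimum, by 1.5 kcal/mol.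

What about a triple-zeta basis set, B3LYP-D3(BJ)/def2-TZVP? Here the saddle point stands at a barrier of 13.7 kcal/mol in electronic energy above the reactant at its lowest located minimum at B3LYP-D3(BJ)/def2-TZVP//B3LYP-D3(BJ)/def2-SVP in the gas phase. For the two sides this level brings a -16.6 kcal/mol reaction energy in electronic energy between the separate, relaxed molecules of the two sides at B3LYP-D3(BJ)/def2-TZVP//B3LYP-D3(BJ)/def2-SVP in the gas phase. Going from B3LYP-D3(BJ)/def2-SVP to B3LYP-D3(BJ)/def2-TZVP//B3LYP-D3(BJ)/def2-SVP, in electronic energy in the gas phase, moves the barrier, counted from the reactant at its lowest located minimum, by 0.7 kcal/mol, which counts as about the same.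

Three levels remain, and the same questions apply to each. What does M06-2X/def2-TZVP say? Its single point yields a barrier of 16.8 kcal/mol in electronic energy above the reactant at its lowest located minimum at M06-2X/def2-TZVP//B3LYP-D3(BJ)/def2-SVP in the gas phase. Between the two sides lies a -20.7 kcal/mol reaction energy in electronic energy between the separate, relaxed molecules of the two sides at M06-2X/def2-TZVP//B3LYP-D3(BJ)/def2-SVP in the gas phase. Going from B3LYP-D3(BJ)/def2-SVP to M06-2X/def2-TZVP//B3LYP-D3(BJ)/def2-SVP, in electronic energy in the gas phase, raises the barrier, counted from the reactant at its lowest located minimum, by 3.7 kcal/mol.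

Then PBE0-D3(BJ)/def2-TZVP: what does it give? The barrier entry is a barrier of 13.9 kcal/mol in electronic energy above the reactant at its lowest located minimum at PBE0-D3(BJ)/def2-TZVP//B3LYP-D3(BJ)/def2-SVP in the gas phase. Its counterpart for the two sides is a -22.8 kcal/mol reaction energy in electronic energy between the separate, relaxed molecules of the two sides at PBE0-D3(BJ)/def2-TZVP//B3LYP-D3(BJ)/def2-SVP in the gas phase. Going from B3LYP-D3(BJ)/def2-SVP to PBE0-D3(BJ)/def2-TZVP//B3LYP-D3(BJ)/def2-SVP, in electronic energy in the gas phase, moves the barrier, counted from the reactant at its lowest located minimum, by 0.8 kcal/mol, which counts as about the same.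

And ωB97M-V/def2-TZVP, the last one to ask? The single point on the same saddle point returns a barrier of 13.8 kcal/mol in electronic energy above the reactant at its lowest located minimum at ωB97M-V/def2-TZVP//B3LYP-D3(BJ)/def2-SVP in the gas phase. The two sides stand at a -23.4 kcal/mol reaction energy in electronic energy between the separate, relaxed molecules of the two sides at ωB97M-V/def2-TZVP//B3LYP-D3(BJ)/def2-SVP in the gas phase. Going from B3LYP-D3(BJ)/def2-SVP to ωB97M-V/def2-TZVP//B3LYP-D3(BJ)/def2-SVP, in electronic energy in the gas phase, moves the barrier, counted from the reactant at its lowest located minimum, by 0.8 kcal/mol, which counts as about the same.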